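The bonds first, with the step on the board: `C[C:3](=[CH2:8])[CH-:6][N+:1]#[C:4]c1ccco1>>C[C:3]1=[CH:6][N:1]=[C:4](c2ccco2)[CH2:8]1`. One bond has to form, C4-C8, and the drawing marks none that breaks. Let us walk along the atoms. In the reactant, C8 is the methylene end of a carbon-carbon double bond to C3, and C3 also carries a methyl group. C3 is joined to C6, the carbon with the formal negative charge, and C6 is joined to N1, the nitrogen with the formal positive charge. N1 has a triple bond to C4, and C4 bears the furan ring. In the same step C3-C8 drops to a single bond, N1-C4 drops to a double bond and C6-C3 rises to a double bond. The product has a ring of five atoms, C3, C6, N1, C4 and C8, and carries no formal charge. The step drawn here, read from left to right, is a 1,5-electrocyclisation of a C-vinyl nitrile ylide.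

What do we want to know? How high is the saddle point between these two structures, and how much energy does the ring closure release? And how far does each number differ when we change the level and leave the structures alone? The saddle point and the minima on both sides are optimised at B3LYP-D3(BJ)/def2-SVP, in gas phase, and every other level here is a single point on those structures. Unless the sentence names something else, read every energy as electronic energy at B3LYP-D3(BJ)/def2-SVP in the gas phase and every barrier as measured from the reactant at its lowest located minimum.

We begin with the level that found the structures. The climb to the saddle point comes out as a 12.1 kcal/mol barrier at B3LYP-D3(BJ)/def2-SVP in the gas phase, in electronic energy, above the reactant at its lowest located minimum. The step from reactant to product carries a -42.4 kcal/mol reaction energy at B3LYP-D3(BJ)/def2-SVP in the gas phase, in electronic energy, between the reactant and the product, each at its lowest located minimum.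

Now we take PBE0-D3(BJ)/def2-SVP, which has the same basis set. This single point gives an 11.3 kcal/mol barrier at PBE0-D3(BJ)/def2-SVP//B3LYP-D3(BJ)/def2-SVP in the gas phase, in electronic energy, above the reactant at its lowest located minimum. For the step as a whole we find a -49.1 kcal/mol reaction energy at PBE0-D3(BJ)/def2-SVP//B3LYP-D3(BJ)/def2-SVP in the gas phase, in electronic energy, between the reactant and the product, each at its lowest located minimum. With B3LYP-D3(BJ)/def2-SVP as the reference, PBE0-D3(BJ)/def2-SVP//B3LYP-D3(BJ)/def2-SVP moves the barrier, counted from the reactant at its lowest located minimum, by no more than 0.8 kcal/mol, in electronic energy in the gas phase: the two values count as about the same.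

Then comes M06-2X/def2-TZVP, the first of three levels that share one basis set. Here the saddle point comes with a 12.8 kcal/mol barrier at M06-2X/def2-TZVP//B3LYP-D3(BJ)/def2-SVP in the gas phase, in electronic energy, above the reactant at its lowest located minimum. The ring closure as a whole comes with a -46.7 kcal/mol reaction energy at M06-2X/def2-TZVP//B3LYP-D3(BJ)/def2-SVP in the gas phase, in electronic energy, between the reactant and the product, each at its lowest located minimum. With B3LYP-D3(BJ)/def2-SVP as the reference, M06-2X/def2-TZVP//B3LYP-D3(BJ)/def2-SVP moves the barrier, counted from the reactant at its lowest located minimum, by no more than 0.7 kcal/mol, in electronic energy in the gas phase: the two values count as about the same.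

We turn to ωB97X-D/def2-TZVP, on the same structures. Its single point yields an 11.8 kcal/mol barrier at ωB97X-D/def2-TZVP//B3LYP-D3(BJ)/def2-SVP in the gas phase, in electronic energy, above the reactant at its lowest located minimum. Between the two ends of the step we have a -47.8 kcal/mol reaction energy at ωB97X-D/def2-TZVP//B3LYP-D3(BJ)/def2-SVP in the gas phase, in electronic energy, between the reactant and the product, each at its lowest located minimum. With B3LYP-D3(BJ)/def2-SVP as the reference, ωB97X-D/def2-TZVP//B3LYP-D3(BJ)/def2-SVP moves the barrier, counted from the reactant at its lowest located minimum, by no more than 0.3 kcal/mol, in electronic energy in the gas phase: the two values count as about the same.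

The remaining level on the board is ωB97M-V/def2-TZVP. This single point delivers a 10.1 kcal/mol barrier at ωB97M-V/def2-TZVP//B3LYP-D3(BJ)/def2-SVP in the gas phase, in electronic energy, above the reactant at its lowest located minimum. For reactant and product it delivers a -49.5 kcal/mol reaction energy at ωB97M-V/def2-TZVP//B3LYP-D3(BJ)/def2-SVP in the gas phase, in electronic energy, between the reactant and the product, each at its lowest located minimum. With B3LYP-D3(BJ)/def2-SVP as the reference, ωB97M-V/def2-TZVP//B3LYP-D3(BJ)/def2-SVP gives a barrier, counted from the reactant at its lowest located minimum, that is 2.0 kcal/mol lower, in electronic energy in the gas phase.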